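The bonds to make and break stand in this reaction, and you name them by their atom labels: `C[C@@:5]1([CH:4]=O)[CH:9]=[CH:1][CH:8]=[C:6]1c1ccncc1>>C[C:5]1=[CH:9][CH:1]=[CH:8][C@:6]1(c1ccncc1)[CH:4]=O`. As drawn, from left to right, this step is a [1,5]-sigmatropic shift of an acyl group around a cyclopentadiene ring. What do you see on the left? A five-membered carbon ring, running C5, C9, C1, C8, C6 and back to C5. It carries two ring double bonds, C1-C9 and C6-C8. C5 is the one saturated ring carbon and the stereocentre of the reactant. It bears a methyl group and a formyl group, and the carbon of that formyl group is C4. C6, the ring neighbour of C5, bears a pyridine ring, joined through the carbon para to its nitrogen. C9, C1 and C8 each bear one hydrogen. Which single bonds change? C4-C5 breaks and C4-C6 forms. C4 keeps its hydrogen and its oxygen as drawn, and its new partner is the ring carbon that carries the pyridine ring. What happens to the double bonds of the ring? C6-C8 drops to a single bond, and C1-C9 drops to a single bond. C5-C9 rises to a double bond, and C8-C1 rises to a double bond. The five ring carbons remain in the ring on both sides, and the pyridine ring is drawn the same on both sides. What is new on the right? C6 is now the saturated ring carbon and the stereocentre, bearing the formyl group and the pyridine ring, while C5 bears the methyl group alone and stands in a ring double bond. B3LYP-D3(BJ)/def2-SVP, gas phase, for energies, geometries and harmonic frequencies alike; in this class one molecule passes through the saddle point, and both barriers count from the reactant at its lowest located minimum. The energy that vibrations keep at absolute zero, the zero-point energy, differs between starting point and saddle point: that difference is added. In electronic energy 16.8 kcal/mol, with zero-point energy 15.9 kcal/mol: this reaction's correction comes to -0.9 kcal/mol. Over 145 counted reactions of the class: a median of -1.0 kcal/mol, -1.5 kcal/mol to -0.8 kcal/mol for four in five. For a further reaction of the class: its electronic barrier less 1.0 kcal/mol, margin 0.5 kcal/mol: enough in at least four of five counted reactions. 16.8 kcal/mol less 1.0 kcal/mol leaves 15.8 kcal/mol; computed: 15.9 kcal/mol; the gap, 0.1 kcal/mol, lies inside the margin.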